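A forecaster sat down with the structures, the bonds that change, the level and the medium, and it saw not one number from the calculation. The step as drawn is `F[C@H:1]([CH:7]=[CH2:4])[CH2:2][C:9](F)=[CH2:6]>>F/[CH:1]=[CH:7]/[CH2:4][CH2:6][C:9](F)=[CH2:2]`. As drawn, from left to right, this step is a Cope rearrangement.

Read the drawing along the chain and you meet six carbons in a row: C4, C7, C1, C2, C9, C6. C4 and C7 share a double bond at one end, and C9 and C6 share one at the other. One fluorine sits on C1 and the other on C9. C1-C2 breaks and C4-C6 forms. C7-C1 rises to a double bond, C2-C9 rises to a double bond, C4-C7 drops to a single bond and C9-C6 drops to a single bond. So the fluorine on C1 goes from a saturated carbon to a double-bonded one, while the fluorine on C9 stays on a double-bonded carbon.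

The forecaster reasoned that the six atoms would move in concert through a cyclic array of electrons. It thought that the fluorine on C1 would weaken the bond being broken. It expected that bond to stand longer at the saddle point than the bond being formed. The forecaster pictured the unsubstituted parent as a yardstick, and it expected the fluorine on C1 to bring the barrier somewhat below that parent's. The forecaster judged that the step would be close to thermoneutral, since one fluorine would pass from a saturated carbon to an alkene carbon. It concluded that nothing would push the transition state strongly toward either end, and it expected a central one.

Now the calculation. The saddle point carries a single imaginary frequency of 575i cm-1. Along the path the bonds change in one stage. In the calculation the six reacting atoms at the saddle point lie roughly as in the chair form of cyclohexane.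

Take the bond that breaks. It enters the path with a C1-C2 distance of 1.54 Å at the reactant end of the path and stands at the saddle point with a C1-C2 distance of 2.03 Å at the transition state. The forecast of 2.15 Å for C1-C2 came out 0.12 Å too long, which counts as a hit. The bond that forms comes out of the path with a C4-C6 distance of 1.54 Å at the product end of the path, and the saddle point has a C4-C6 distance of 2.06 Å at the transition state. The forecast of 2.02 Å for C4-C6 came out 0.04 Å too short, which counts as a hit. Side by side, C4-C6 at the transition state, 2.06 Å, and C1-C2, 2.03 Å, are about the same. Of the stretching of the two forming and breaking bonds in the imaginary mode, C4-C6 makes up 47%.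

The charges are IAO charges and the bond orders are of Wiberg's kind, in the IAO basis, at B3LYP-D3(BJ)/def2-SVP. The forming and breaking bonds show a C4-C6 bond order of 0.48 at the transition state and a C1-C2 bond order of 0.48. The bonds headed for double-bond character have a C7-C1 bond order of 1.38 and a C2-C9 bond order of 1.39. The bonds headed for single-bond character have a C4-C7 bond order of 1.44 and a C9-C6 bond order of 1.40. C4-C6 has covered 49% of the way to its product bond order, and C1-C2 has covered 50% of the way to its product bond order. On average the two forming and breaking bonds stand at 50% of their change in bond order. The optimised structure has a synchronicity of 0.99 at the transition state. The blind forecast that the transition state would be central holds: this is a central transition state.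

That leaves the height of the climb. Here the level is ωB97M-V/def2-TZVP//B3LYP-D3(BJ)/def2-SVP in the gas phase, energies are told in electronic energy and a barrier is measured from the reactant at its lowest located minimum, save where something else is named. On the geometries optimised at B3LYP-D3(BJ)/def2-SVP, the saddle point's and those of the minima on both sides, the barrier in electronic energy above the reactant at its lowest located minimum in the gas phase comes to 34.2 kcal/mol at B3LYP-D3(BJ)/def2-SVP, 34.2 kcal/mol at B3LYP-D3(BJ)/def2-TZVP, 37.5 kcal/mol at M06-2X/6-311+G(d,p), 37.9 kcal/mol at M06-2X/def2-TZVP and 39.8 kcal/mol at ωB97M-V/def2-TZVP. The blind forecast of 31.0 kcal/mol for the barrier in electronic energy above the reactant at its lowest located minimum at ωB97M-V/def2-TZVP//B3LYP-D3(BJ)/def2-SVP in the gas phase came out 8.8 kcal/mol too low.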